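`CC(=O)C(C)(C)[c:5]1[n:9][s:6][c:4](=O)[o:7]1>>CC(=O)C(C)(C)[C:5]#[N+:9][S-:6].O=[C:4]=[O:7]`

`CC(C)(C1CCCC1)[c:5]1[n:9][s:6][c:4](=O)[o:7]1>>CC(C)(C1CCCC1)[C:5]#[N+:9][S-:6].O=[C:4]=[O:7]`

Read from left to right, both reactions drawn here are of one class: each is a loss of carbon dioxide from a 1,3,4-oxathiazol-2-one to a nitrile sulfide.

One group separates the two starting molecules: the acetyl member carries an acetyl group where the cyclopentyl member carries a cyclopentyl ring. That group stands on a carbon that also bears two methyl groups, and this carbon is bonded to C5. The changed group thus sits one carbon away from C5, on an atom that itself gains and loses no bond. Each molecule is built on a five-membered ring of one oxygen, one sulfur, one nitrogen and two carbons. Going round it, C5 is bonded to N9, N9 to S6, S6 to C4, C4 to O7, and O7 back to C5; C4 also carries a carbonyl oxygen outside the ring. In both members the ring opens at two places: C5-O7 breaks and S6-C4 breaks. No bond forms between atoms that were apart. C5-N9 rises to a triple bond, and C4-O7 rises to a double bond. C4 departs with O7 and its carbonyl oxygen as carbon dioxide. The other product is an open chain in which C5 is triple-bonded to N9, with a formal positive charge on N9 and a formal negative charge on S6.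

At 1.0 kcal/mol or less a gap counts as too close to call; each structure is optimised at B3LYP-D3(BJ)/def2-SVP, and the harmonic frequencies are computed on it at the same level; either member's barrier starts from the reactant at its lowest located minimum; every barrier below is computed at B3LYP-D3(BJ)/def2-SVP in the gas phase; for the free energies every molecule counts as an ideal gas at 1 atm and 298.15 K.

The acetyl member's barrier stands at 32.1 kcal/mol and the cyclopentyl member's at 30.9 kcal/mol in electronic energy: the cyclopentyl member has the lower barrier, by 1.2 kcal/mol.

In free energy the calculation gives 29.3 kcal/mol for the acetyl member and 28.2 kcal/mol for the cyclopentyl member: the two lie 1.1 kcal/mol apart, and the cyclopentyl member has the lower barrier.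

The change from electronic energy to free energy moves the acetyl member's barrier by -2.8 kcal/mol and the cyclopentyl member's by -2.7 kcal/mol; with its sign, as the cyclopentyl member's barrier less the acetyl member's, the gap reads -1.2 kcal/mol and then -1.1 kcal/mol: a move of 0.1 kcal/mol.

With 189 pairs of 157 reactions of this class counted, the median size of a barrier's move is 3.3 kcal/mol, that of a gap's move 0.2 kcal/mol; 0.5 kcal/mol or less is the move of eight gaps in ten; where the gap is called in electronic energy, in 73 pairs, the order holds in free energy in 64, turns in none and is too close to call in 9; this pair is one of those counted.

With a further pair of the class in view, the gap in free energy is estimated as the gap in electronic energy, plus or minus 0.5 kcal/mol in eight cases of ten; the barriers themselves move at least twice as far: 3.3 kcal/mol in the median against 0.2 kcal/mol; these numbers leave aside how near the harmonic treatment comes to the truth.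

The gap of this pair moves by 0.1 kcal/mol, which lies within the 0.5 kcal/mol that covers eight cases of ten; the pair's order holds: the cyclopentyl member has the lower barrier in electronic energy and in free energy.

How often such an estimate holds was counted on some computed cases of the class; for further cases it may hold less often.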